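Three bonds have to be made or broken in the step `O=[C:4]([N:7]=[N+:2]=[N-:9])[c:5]1ccoc1>>[N:9]#[N:2].O=[C:4]=[N:7][c:5]1ccoc1`: C5-N7 forms, while C5-C4 and N7-N2 break. The reactant `[N-:9]=[N+:2]=[N:7][C:4](=O)[c:5]1ccoc1` is an acyl azide. C4 is the carbonyl carbon, bonded to its oxygen, to the ring carbon C5 and to the azide nitrogen N7. From N7 the azide runs on through N2 to N9, with a formal positive charge on N2 and a formal negative charge on N9. The ring is a furan, five-membered with one oxygen, and C5 has two ring carbons as neighbours and no bond to the ring oxygen.

Now follow the atoms across the arrow. C5 gives up C4 and ends on N7, the next atom along the chain, so the furan ring changes its point of attachment from a carbon to a nitrogen. N7 gives up N2, to which it is joined by a double bond as drawn. N7 therefore has two neighbours on both sides of the arrow: C4 on each side, with C5 in place of N2. C5 keeps three neighbours, with N7 in place of C4. N2 and N9 leave as dinitrogen `[N:9]#[N:2]`, and N2-N9, drawn double in the reactant, rises to a triple bond. C4-N7, drawn single in the reactant, rises to a double bond, and C4 keeps its oxygen, which gives the isocyanate `O=C=Nc1ccoc1`. The furan ring itself stands unchanged on both sides as drawn. One molecule goes in and two come out, and neither product carries a formal charge as drawn.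

What remains is the height of the saddle point on this path.

Energies are electronic, at B3LYP-D3(BJ)/def2-SVP; the barrier is counted from the minimum at the reactant end of the path; each number in a solvent rests on single points at the gas-phase geometries and is set against the gas phase; 0.5 kcal/mol or less counts as about the same. The calculation finds a barrier of 40.7 kcal/mol in the gas phase for this step. In acetonitrile the conductor-like model lowers the barrier by 2.0 kcal/mol and SMD lowers it by 1.5 kcal/mol. In toluene the conductor-like model lowers the barrier by 1.1 kcal/mol and SMD lowers it by 0.6 kcal/mol. In the conductor-like model the barrier comes out 0.9 kcal/mol lower in acetonitrile than in toluene. By charge is meant the IAO charge. The labelled atoms are, as drawn, the carbonyl carbon C4, the ring carbon C5 and the three azide nitrogens N7, N2 and N9, and at them C5-N7 forms, C5-C4 and N7-N2 break, C4-N7 rises to a double bond and N2-N9 rises to a triple bond. At the transition state the labelled atoms bear 0.41 e less charge, signs aside, than at the reactant end of the path. In every 100 steps computed alike whose labelled atoms bear over 0.10 e less charge, signs aside, at the transition state, acetonitrile in the conductor-like model lowers the barrier in 31, raises it in 34 and leaves it about the same in 35: this step belongs to the 31 with the lower barrier; in SMD acetonitrile lowers this step's barrier. This step's gas-phase barrier is better taken from ωB97M-V/def2-TZVP, which on the same geometries gives 31.3 kcal/mol.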